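Start with the reactant. In `COCC(COC)[S@@H+:6][SiH2-:9]` the sulfur S6 is bonded to three atoms: H6, the silicon Si9 and a carbon with two methoxymethyl arms. S6 has the formal plus charge, Si9 has the formal minus charge, and Si9 bears two hydrogens besides its bond to S6. Now the whole thing as drawn: `COCC(COC)[S@@H+:6][SiH2-:9]>>COCC(COC)[S:6][SiH3:9]`. Reading across, S6-H6 breaks and Si9-H6 forms, so Si9 ends up with three hydrogens, S6 has none, and the formal charges are gone. Neither methoxymethyl arm changes from one side to the other. The step drawn here, read from left to right, is a shift of a hydrogen from sulfur to silicon in the Lewis adduct of a silylene with a single thiol molecule, the second half of the insertion into the S-H bond, computed in the gas phase.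

For my own later use, here is what the calculation covers: the saddle point and the minima on both sides were optimised at B3LYP-D3(BJ)/def2-SVP, and every other level here is a single point on those geometries. So the open questions concern this one saddle point. Which way does the barrier shift at each other level, and by how much? How high is it at each level? What reaction energy does each level give for the two drawn ends? Before any of that, the convention for the energies: unless something else is named, an energy here is an electronic energy at B3LYP-D3(BJ)/def2-SVP in the gas phase and a barrier is counted from the reactant at its lowest located minimum.

Shifts come first, each counted from the geometry's own level. The first one changes the basis set alone. From B3LYP-D3(BJ)/def2-SVP to B3LYP-D3(BJ)/def2-TZVP//B3LYP-D3(BJ)/def2-SVP the barrier, counted from the reactant at its lowest located minimum, rises by 1.6 kcal/mol; both barriers are in electronic energy in the gas phase. The next one keeps that basis set and brings in another functional. From B3LYP-D3(BJ)/def2-SVP to M06-2X/def2-TZVP//B3LYP-D3(BJ)/def2-SVP the barrier, counted from the reactant at its lowest located minimum, rises by 3.9 kcal/mol; both barriers are in electronic energy in the gas phase. A third functional on that same basis set comes after it. From B3LYP-D3(BJ)/def2-SVP to ωB97M-V/def2-TZVP//B3LYP-D3(BJ)/def2-SVP the barrier, counted from the reactant at its lowest located minimum, rises by 5.0 kcal/mol; both barriers are in electronic energy in the gas phase. The remaining level uses the basis set of the geometry, with a fourth functional. From B3LYP-D3(BJ)/def2-SVP to ωB97X-D/def2-SVP//B3LYP-D3(BJ)/def2-SVP the barrier, counted from the reactant at its lowest located minimum, rises by 2.2 kcal/mol; both barriers are in electronic energy in the gas phase.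

Now the barriers themselves, level by level, in that same order, with the geometry's own level at the head. The barrier in electronic energy above the reactant at its lowest located minimum in the gas phase, always with the saddle point and the minima on both sides as optimised at B3LYP-D3(BJ)/def2-SVP, comes to 17.8 kcal/mol at B3LYP-D3(BJ)/def2-SVP, 19.4 kcal/mol at B3LYP-D3(BJ)/def2-TZVP, 21.7 kcal/mol at M06-2X/def2-TZVP, 22.8 kcal/mol at ωB97M-V/def2-TZVP and 20.0 kcal/mol at ωB97X-D/def2-SVP.

The reaction energies belong to the two drawn ends, with H6 on S6 at one and on Si9 at the other. Taking the levels in the same order, the step starts with a -44.0 kcal/mol reaction energy between the reactant and the product, each at its lowest located minimum, in electronic energy at B3LYP-D3(BJ)/def2-SVP in the gas phase. With the basis set changed, the same two ends carry a -43.6 kcal/mol reaction energy between the reactant and the product, each at its lowest located minimum, in electronic energy at B3LYP-D3(BJ)/def2-TZVP//B3LYP-D3(BJ)/def2-SVP in the gas phase. The second functional gives a -45.4 kcal/mol reaction energy between the reactant and the product, each at its lowest located minimum, in electronic energy at M06-2X/def2-TZVP//B3LYP-D3(BJ)/def2-SVP in the gas phase. The third functional gives a -44.9 kcal/mol reaction energy between the reactant and the product, each at its lowest located minimum, in electronic energy at ωB97M-V/def2-TZVP//B3LYP-D3(BJ)/def2-SVP in the gas phase. The remaining level gives a -46.6 kcal/mol reaction energy between the reactant and the product, each at its lowest located minimum, in electronic energy at ωB97X-D/def2-SVP//B3LYP-D3(BJ)/def2-SVP in the gas phase.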